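Let us begin at the reactant end of the path, with both molecules on the board and every bond still as drawn. The reaction we are looking at is `C1CC[CH:2]=[N+:3]([O-:6])C1.C[C:7]#[C:5]CO>>C[C:7]1=[C:5](CO)[O:6][N:3]2CCCC[C@H:2]21`. On the left stands `C1CC[CH:2]=[N+:3]([O-:6])C1`, a six-membered ring that holds N3, with a double bond from N3 to C2 and a single bond from N3 to O6. The formal charges sit there too: plus on N3, minus on O6. Beside it we draw `C[C:7]#[C:5]CO`, a chain of four carbons with a triple bond between C7 and C5. C7 carries the methyl group, and C5 carries the hydroxymethyl group.

As drawn, from left to right, this step is a 1,3-dipolar cycloaddition of a nitrone to an alkyne.

Now we read the right-hand side, `C[C:7]1=[C:5](CO)[O:6][N:3]2CCCC[C@H:2]21`. Two bonds form, C2-C7 and O6-C5. The product has a ring of five atoms fused to the six-membered ring. Walking round that new ring, we pass C2, N3, O6, C5 and C7. C2-N3, double on the left, drops to a single bond. C7-C5, triple on the left, is drawn double on the right. C5 still carries the hydroxymethyl group and is now bonded to O6.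

We fix our terms now, ahead of any numbers: barriers are counted from the complex of the two partners; unless something else is named they are given in electronic energy, in the gas phase, at B3LYP-D3(BJ)/def2-SVP. Bond orders are Wiberg bond orders in the IAO basis and charges are IAO charges.

Where on the stretch in which C2-C7 and O6-C5 change does the transition state lie? The transition state comes at 44% of the stretch of the path in which the bonds change. At that saddle point we look at C2 and C7, and at O6 and C5, and 44% of the way along the stretch of the path in which the bonds change the electronic energy at B3LYP-D3(BJ)/def2-SVP in the gas phase lies 22.3 kcal/mol above the complex of the two partners; C2-C7 measures 2.13 Å (bond order 0.39), O6-C5 measures 2.11 Å (0.33).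

How high is the barrier? The calculation gives a barrier above the complex of the two partners, in electronic energy at B3LYP-D3(BJ)/def2-SVP in the gas phase that comes to 22.3 kcal/mol. Beside it we write a barrier above the complex of the two partners, in electronic energy at ωB97M-V/def2-TZVP//B3LYP-D3(BJ)/def2-SVP in the gas phase that comes to 23.8 kcal/mol.

Is this transition state early or late? Early or late is judged here by the bond orders: on average the two forming bonds have come 36% of their way at the transition state (early under 40%, late over 60%), which makes it early; the place on the way, in per cent of the stretch, is a second measure.

The path has a single stage. We keep our eyes on C2-C7 and O6-C5 as we move along the path, and 77% of the way along the stretch of the path in which the bonds change the electronic energy at B3LYP-D3(BJ)/def2-SVP in the gas phase lies 3.9 kcal/mol above the complex of the two partners; C2-C7 measures 1.72 Å (bond order 0.84), O6-C5 measures 1.74 Å (0.73).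

At 77% of that stretch the path is not yet at its end: the energy there lies 32.4 kcal/mol above the minimum at the product end of the path. In the calculation the step has a -28.5 kcal/mol reaction energy between the minima at the two ends of the path, in electronic energy at B3LYP-D3(BJ)/def2-SVP in the gas phase.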